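Which bonds have to be made and which have to give way in `CC(=O)[CH:7]=[N+:9]=[N-:3].CC(=O)[C:5](C)=[CH2:4]>>CC(=O)[C@@H:7]1[N:9]=[N:3][CH2:4][C@@:5]1(C)C(C)=O`? Two bonds have to be made, C7-C5 and N3-C4. No atom is lost on the way, and C7-N9 and C5-C4 each drop to a single bond.

So look at the one molecule, `CC(=O)[CH:7]=[N+:9]=[N-:3]`. What do you see there? You see a chain of three atoms, C7, N9 and N3, with C7 carrying one hydrogen and an acetyl group. As drawn, N9 bears the positive formal charge, N3 bears the negative one, and C7-N9 and N9-N3 are both double bonds. Now take the other molecule, `[CH2:4]=[C:5](C)C(C)=O`. Its double bond is C5-C4: C4 is a methylene end, and C5 carries a methyl group and an acetyl group.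

Where does each end of the chain go? The drawn product tells you: `CC(=O)[C@@H:7]1[N:9]=[N:3][CH2:4][C@@:5]1(C)C(C)=O`. C7 is joined to C5 and N3 to C4, so a ring of five atoms closes, running C7, N9, N3, C4, C5 and back to C7. Read that ring atom by atom. C7 holds its hydrogen, its acetyl group, N9 and C5. C5 holds its methyl group, its acetyl group, C4 and C7, so it has four carbon neighbours. C4 is a ring methylene bonded to N3. N9-N3 is drawn double in the reactant and double in the product, and neither nitrogen bears a formal charge in the ring. C7 and C5 are both stereocentres, each drawn with a set configuration.

In the calculation, C7-C5 and N3-C4 form in the same step, and at the saddle point the reacting atoms make up a ring of five atoms. How high is that saddle point?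

No structure was relaxed in a solvent: each number there rests on single points at the gas-phase geometries and is set against the gas phase; energies are electronic, at B3LYP-D3(BJ)/def2-SVP, the barrier counted from the complex of the two partners; 0.5 kcal/mol or less counts as about the same. The calculation gives this step a barrier of 21.1 kcal/mol in the gas phase. In acetonitrile the conductor-like model lowers the barrier by 0.5 kcal/mol and SMD lowers it by 1.1 kcal/mol: the first counts as about the same as in the gas phase. In toluene the conductor-like model lowers the barrier by 0.3 kcal/mol and SMD lowers it by 0.6 kcal/mol: the first counts as about the same as in the gas phase. Acetonitrile and toluene leave the barrier about where the other does, 0.2 kcal/mol apart, both in the conductor-like model. Charges are IAO charges. The labelled atoms are C7, N9 and N3 of the three-atom chain and C5 and C4 of the double bond, and at them C7-C5 and N3-C4 form and C7-N9 and C5-C4 drop to a single bond. The labelled atoms bear 0.28 e less charge, whatever its sign, at the transition state than at the reactant end of the path. In every 100 steps computed alike whose labelled atoms bear over 0.10 e less charge, signs aside, at the transition state, acetonitrile in the conductor-like model lowers the barrier in 31, raises it in 34 and leaves it about the same in 35: this step belongs to the 35 with about the same barrier; in SMD acetonitrile lowers this step's barrier.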